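`C[S@@:5](=[N:9]S(=O)(=O)c1ccoc1)[C:6](C)(C)[CH3:4]`

Which bonds change in the step below, between which atoms, and what barrier does the step have? S5 bears a methyl group, C6 of a tert-butyl group, and a double bond to N9. N9 bears a sulfonyl group, and the sulfur of that group carries a furan ring at its three-position. C6 is a quaternary carbon: besides S5 it bears two methyl groups and C4, a third methyl carbon, which holds H4. The step as drawn is `C[S@@:5](=[N:9]S(=O)(=O)c1ccoc1)[C:6](C)(C)[CH3:4]>>C[S:5][NH:9]S(=O)(=O)c1ccoc1.C[C:6](C)=[CH2:4]`. The step drawn here, read from left to right, is a syn elimination of a sulfilimine over five centres, the nitrogen taking the beta hydrogen, giving an alkene and a sulfenamide. In the reactant, H4 and N9 stand at the two ends of a chain of bonds that runs through C4, C6 and S5. S5 is drawn as a stereocentre. One molecule gives two. H4-C4 breaks and H4-N9 forms, which transfers H4 from carbon to nitrogen. C6-S5 breaks, which detaches the tert-butyl carbons from sulfur. C4-C6 rises to a double bond, and this is what is new in the alkene `[CH2:4]=[C:6](C)C`, where C4 is a methylene end and C6 bears two methyl groups. In the sulfenamide `C[S:5][NH:9]S(=O)(=O)c1ccoc1`, N9 now bears the former H4, and S5 has two single bonds, to its methyl group and to N9, and is drawn with no stereocentre. In this class one molecule passes through the saddle point; its barriers here are measured from the reactant at its lowest located minimum, at B3LYP-D3(BJ)/def2-SVP, gas phase, on that level's own geometries and harmonic frequencies. A barrier with zero-point energy is the electronic barrier plus the change in the energy that vibrations retain at absolute zero. This step's barrier goes from 17.7 kcal/mol in electronic energy to 14.0 kcal/mol with zero-point energy: by -3.7 kcal/mol. Over 95 counted steps of the class: a median correction of -3.7 kcal/mol, -3.9 kcal/mol to -3.5 kcal/mol for four in five; this step's correction lies inside that range. The class's lesson for a further step: electronic barrier less 3.7 kcal/mol for the barrier with zero-point energy; a margin of 0.2 kcal/mol covered at least four in five counted steps. 17.7 kcal/mol less 3.7 kcal/mol leaves 14.0 kcal/mol; computed: 14.0 kcal/mol; the gap, 0.0 kcal/mol, lies inside the margin. This step's electronic barrier is better taken from ωB97M-V/def2-TZVP, which on the same geometries gives 31.0 kcal/mol.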